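Take nothing on trust, and start from what the drawing demands: `[CH2:7]=[N+:6]=[N-:4].Fc1c(F)c(F)c([C:9]#[CH:2])c(F)c1F>>Fc1c(F)c(F)c([C:9]2=[CH:2][CH2:7][N:6]=[N:4]2)c(F)c1F`. Two bonds have to form, C7-C2 and N4-C9. C7-N6, drawn double in the diazo compound, drops to a single bond. C2-C9 is drawn triple in the alkyne and double in the ring. C7 is the methylene end of the diazo compound and N4 its terminal nitrogen; C2 carries a hydrogen, and C9 carries the ring with five fluorines. Once both new bonds stand, C9, C2, C7, N6 and N4 make a ring of five atoms. As drawn, from left to right, this step is a 1,3-dipolar cycloaddition of a diazo compound to an alkyne.

The drawing names the atoms and leaves the course of the step open. Any claim about that course needs its terms. Here, the level is B3LYP-D3(BJ)/def2-SVP in the gas phase and the energies are given in electronic energy, unless something else is named; a barrier is counted from the complex of the two partners. Also, bond orders are Wiberg bond orders in the IAO basis and charges are IAO charges. The path itself is the thing to test. The path runs in one stage.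

Now to the atoms. How far apart do C7 and C2 stand, and N4 and C9, on the climb? At 26% of the stretch of the path in which the bonds change the electronic energy at B3LYP-D3(BJ)/def2-SVP in the gas phase is 14.3 kcal/mol above the complex of the two partners, with C7-C2 at 2.18 Å (bond order 0.33), N4-C9 at 2.53 Å (0.17). And where does the transition state lie? The transition state comes at 27% of the stretch of the path in which the bonds change. How high is it? The calculation gives a barrier in electronic energy above the complex of the two partners at B3LYP-D3(BJ)/def2-SVP in the gas phase that comes to 14.4 kcal/mol. Set beside that figure stands a barrier in electronic energy above the complex of the two partners at ωB97M-V/def2-TZVP//B3LYP-D3(BJ)/def2-SVP in the gas phase that comes to 17.1 kcal/mol.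

How far have C7-C2 and N4-C9 come at that saddle point, judged by bond order? The two forming bonds have made 25% of their change in bond order at the transition state, on average: by that measure (under 40% early, over 60% late) it is early; where it lies on the way, in per cent of the stretch, is another measure. Which of the two has come further there? C7-C2 is further along than N4-C9 at the transition state.

A single spot on the path is thin evidence for a sequence. Ask of the whole stretch: do the two bonds change together, or one after the other? Along the path C7-C2 changes before N4-C9. At what point does each reach the middle of its change? C7-C2 reaches half of its change at 36% of the stretch of the path in which the bonds change, and N4-C9 reaches half of its change at 62% of that stretch.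

There remains the pair N4 and C9, whose bond closes the ring. How close do they stand at the last point worth checking, and what of C7 and C2 there? At 99% of the stretch of the path in which the bonds change the electronic energy at B3LYP-D3(BJ)/def2-SVP in the gas phase is 40.8 kcal/mol below the complex of the two partners, with C7-C2 at 1.51 Å (bond order 1.02), N4-C9 at 1.57 Å (0.97). At 99% of that stretch the path is not yet at its end: the energy there lies 9.4 kcal/mol above the minimum at the product end of the path. For the step as drawn, the balance comes out as a -50.2 kcal/mol reaction energy in electronic energy between the minima at the two ends of the path at B3LYP-D3(BJ)/def2-SVP in the gas phase.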